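In the diene `N#C[C:9]1=[CH:5]CC[CH:8]=[CH:3]1` a six-membered ring holds the four carbons C5, C9, C3 and C8; the cyano group sits on C9, next to the terminus C5, and two methylene groups join C5 to C8 on the other side. In `O=C[CH:6]=[CH2:7]` the aldehyde group sits on C6, while C7 is an unsubstituted methylene end. Two bonds form, C5-C6 and C8-C7, and the product `N#C[C:9]1=[CH:3][C@H:8]2CC[C@@H:5]1[C@@H:6](C=O)[CH2:7]2` is bicyclic. C9-C3 rises to a double bond. C5-C9, C3-C8 and C6-C7 each drop to a single bond. At the transition state the reacting atoms form a ring of six atoms, endo, with the aldehyde s-cis.

The forecaster reasoned that both partners are electron-poor, one through its cyano group and the other through its aldehyde. It reasoned that the pairing is therefore unfavourable, so the barrier should exceed that of a simple diene with the same partner. The forecaster thought that the ring, which fixes the diene in the shape needed, would help. For the reaction energy, the forecaster argued that the exchange of two pi bonds for two sigma bonds should release much energy. It expected the bicyclic frame and a loss of conjugation between the cyano group and one alkene to take something back, but it was mistaken about that loss: the cyano group is still conjugated with an alkene, C9-C3, in the product.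

A convention comes before any energy: what follows is electronic energy at ωB97M-V/def2-TZVP on geometries from B3LYP-D3(BJ)/def2-SVP in the gas phase wherever nothing else is named, with each barrier counted from the separated molecules. For this saddle point the calculation finds a barrier of 18.0 kcal/mol in electronic energy above the separated molecules at ωB97M-V/def2-TZVP//B3LYP-D3(BJ)/def2-SVP in the gas phase. On the height of the climb, the blind forecast of 22.0 kcal/mol for the barrier in electronic energy above the separated molecules at ωB97M-V/def2-TZVP//B3LYP-D3(BJ)/def2-SVP in the gas phase was 4.0 kcal/mol too high. The blind forecast of -30.0 kcal/mol for the reaction energy in electronic energy between the separate, relaxed molecules of the two sides at ωB97M-V/def2-TZVP//B3LYP-D3(BJ)/def2-SVP in the gas phase was 8.2 kcal/mol too high.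

The same saddle point carries other numbers once the kind of energy changes. With vibrations in their ground state counted, going from electronic energy to electronic energy with zero-point energy at B3LYP-D3(BJ)/def2-SVP in the gas phase raises the barrier, counted from the separated molecules, by 2.1 kcal/mol. The enthalpy of activation is the difference in enthalpy, thermal terms included, between the transition state and the reactants. For this quantity, going from electronic energy to enthalpy at B3LYP-D3(BJ)/def2-SVP in the gas phase raises the barrier, counted from the separated molecules, by 1.2 kcal/mol. One kind onward, going from electronic energy to free energy (harmonic, 1 atm) at B3LYP-D3(BJ)/def2-SVP in the gas phase raises the barrier, counted from the separated molecules, by 15.3 kcal/mol. With the low modes treated differently, the result is a barrier of 33.7 kcal/mol in free energy (low modes after Grimme, 1 atm) above the separated molecules at ωB97M-V/def2-TZVP//B3LYP-D3(BJ)/def2-SVP in the gas phase. A change of standard state leaves a barrier of 31.4 kcal/mol in free energy (harmonic, 1 M) above the separated molecules at ωB97M-V/def2-TZVP//B3LYP-D3(BJ)/def2-SVP in the gas phase.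

Next come other levels of theory: with the saddle point and the minima on both sides kept as optimised at B3LYP-D3(BJ)/def2-SVP, the barrier in electronic energy above the separated molecules in the gas phase comes to 10.5 kcal/mol at B3LYP-D3(BJ)/def2-SVP, 17.1 kcal/mol at M06-2X/def2-TZVP, 18.2 kcal/mol at ωB97X-D/6-311+G(d,p), 19.7 kcal/mol at ωB97X-D/def2-TZVP and 18.0 kcal/mol at ωB97M-V/def2-TZVP. Against the level of the geometry, in electronic energy in the gas phase, the change from B3LYP-D3(BJ)/def2-SVP to ωB97X-D/def2-TZVP//B3LYP-D3(BJ)/def2-SVP raises the barrier, counted from the separated molecules, by 9.2 kcal/mol. The medium is varied at the end: going from the gas phase to a conductor-like polarizable continuum model of acetonitrile at B3LYP-D3(BJ)/def2-SVP, in electronic energy, lowers the barrier, counted from the separated molecules, by 1.1 kcal/mol. For the other solvent, going from the gas phase to the SMD (solvation model based on density) continuum model of toluene at B3LYP-D3(BJ)/def2-SVP, in electronic energy, moves the barrier, counted from the separated molecules, by 0.7 kcal/mol, which counts as about the same.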